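A: Take `C[C:4]1=[CH:3][CH2:7][C:2](c2c(F)c(F)c(F)c(F)c2F)=[CH:11][CH2:5]1>>C[c:4]1[cH:3][cH:7][c:2](-c2c(F)c(F)c(F)c(F)c2F)[cH:11][cH:5]1.[H][H]`. One bond has to be made, H7-H5, and two have to be broken, H7-C7 and C5-H5.

B: Where do those two hydrogens start?

A: H7 is on C7 and H5 is on C5. Both carbons are ring methylene groups, and each carries a second hydrogen that remains in the product.

B: How are C7 and C5 related in the ring?

A: The ring of `C[C:4]1=[CH:3][CH2:7][C:2](c2c(F)c(F)c(F)c(F)c2F)=[CH:11][CH2:5]1` has six carbons, in the order C4, C3, C7, C2, C11, C5. C7 and C5 stand opposite each other, with two ring atoms between them along either path: C3 and C4 on one side, C2 and C11 on the other.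

B: And the double bonds?

A: C3-C4 and C11-C2 are the two double bonds as drawn. C4 carries the methyl group and C2 the pentafluorophenyl group, and both groups stay attached in the product. C3 and C11 each carry one hydrogen, and these remain too.

B: What does the ring become once the two hydrogens have gone?

A: A benzene ring, in `C[c:4]1[cH:3][cH:7][c:2](-c2c(F)c(F)c(F)c(F)c2F)[cH:11][cH:5]1`, and the hydrogens leave as `[H][H]`. C7-C3, C7-C2, C4-C5 and C5-C11 gain double-bond character, while C3-C4 and C11-C2 drop in order.

B: Does any ring bond break?

A: None does. The six carbons stay joined in the same order, and the ring is still six-membered in the product. C7 and C5 each go from four neighbours to three, and C2 and C4 keep three each. No atom in any of the three structures bears a formal charge. All of this belongs to one step with one saddle point.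

B: How high is that saddle point?

A: Each number in a solvent rests on single points at the gas-phase geometries, in electronic energy at B3LYP-D3(BJ)/def2-SVP, and is set against the gas phase; the barrier is counted from the minimum at the reactant end of the path; up to 0.5 kcal/mol counts as about the same.

B: For this step the calculation finds a barrier of 46.3 kcal/mol in the gas phase.

A: In the conductor-like model acetonitrile lowers the barrier by 0.3 kcal/mol and toluene lowers it by 0.1 kcal/mol: both count as about the same as in the gas phase.

B: In SMD acetonitrile leaves the barrier unchanged to the tenth of a kcal/mol and toluene raises it by 0.1 kcal/mol: both count as about the same as in the gas phase.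

A: Which of the two continuum models is used, the conductor-like one or SMD, moves the barrier by no more than 0.5 kcal/mol for either solvent.

B: By charge is meant the IAO charge.

A: The named atoms are the ring carbons C2, C3, C4, C5, C7 and C11 and the hydrogens H5 and H7; at them H7-H5 forms, H7-C7 and C5-H5 break, and all six ring bonds change order.

B: Signs aside, the named atoms bear 0.38 e less charge at the transition state than at the reactant end of the path.

A: Of every 100 steps computed alike whose named atoms bear over 0.10 e less charge, signs aside, at the transition state, acetonitrile in the conductor-like model lowers the barrier in 31, leaves it about the same in 35 and raises it in 34: this step is one of the 35 with about the same barrier; in SMD acetonitrile leaves this step's barrier about the same.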